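What has to be known before anything can be said of this step? The structures come first: `c1ccc[c:6](=[O:2])[nH:11]1.CC(C)(C)O[C@:5](Oc1ccccc1)([N@H+:7]1[C@@H](CCc2ccccc2)CCC[C@H]1Cc1ccccc1)[O-:1]>>c1(ccccc1)C[C@@H]1CCC[C@@H]([N:7]1[C@:5]([OH:1])(OC(C)(C)C)Oc1ccccc1)CCc1ccccc1.c1c[n:11][c:6]([OH:2])cc1`. The forecaster pictured the pyridone as a shuttle working at both ends at once. It reasoned that the charge-separated substrate would be very poorly stabilized in the gas phase. It judged the alkoxide on C5 to be extremely basic and the neighbouring ammonium to be a strong acid. What would such a step cost? The forecaster expected little reorganization of the heavy atoms, and it thought the main cost would be the small one of tautomerizing the pyridone. The forecaster expected the loss of zero-point energy in the two stretching modes to largely erase a very low electronic barrier.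

How would the two hydrogens compare? The forecaster reasoned that the alkoxide would be the strongest driving force. H11 should therefore move first and should lie mostly on O1 at the transition state. O1-H11 should measure only a little over a normal hydroxyl bond. The forecaster reasoned that O2 should then pull on H7. N7-H7 should be clearly stretched beyond the usual ammonium length, and H7 should stop short of complete transfer.

The change drawn is a proton relay by way of 2-pyridone that turns a zwitterionic tetrahedral adduct into the neutral one. In the drawn substrate O1 carries a formal negative charge and N7 a formal positive one, and both are bonded to C5. O1-H11 and H7-O2 form, while N7-H7 and N11-H11 break.

What stands behind the numbers? The origin of both energies and geometries is OrbMol v2, which is a neural network potential. The terms of the count need saying as well: counting starts at the minimum at the start of the path, in gas-phase free energy (1 atm, 298 K, low modes after Grimme); in that minimum the molecules form one complex.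

How high is the saddle point? The computation shows a barrier of 4.4 kcal/mol. The blind guess of 2.5 kcal/mol for the barrier lies 1.9 kcal/mol under the calculated value. And the balance between the two sides of the step? Here the answer is a reaction energy of 1.3 kcal/mol from start to end of the path, with the products still together as one complex. The start is one located arrangement of the partners, in one conformer, which need not be the lowest.

Where does H11 stand at the transition state? The bond it leaves shows N11-H11 at 1.05 Å at the path's start and then N11-H11 measuring 1.54 Å at the saddle. The bond it makes shows O1-H11 at 1.05 Å in the transition structure. The forecast of 1.10 Å for O1-H11 is 0.05 Å longer than the calculated value. The hydroxyl group on O1 shows O1-H11 at 0.99 Å at the path's end.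

What of the oxygen O2? Its bond to H7 shows H7-O2 measuring 1.32 Å at the saddle and then H7-O2 measuring 0.99 Å at the product end of the path. H7-O2 at the transition state, 1.32 Å, is longer than O1-H11, 1.05 Å.

Lengths alone leave open how much bonding each contact carries, and that needs another measure. Bond orders are of Wiberg's kind, taken from GFN2-xTB. Around H11, the computed structure has an O1-H11 bond order of 0.67 at the transition state beside an N11-H11 bond order of 0.18. Around H7, it has an N7-H7 bond order of 0.53 beside an H7-O2 bond order of 0.34. What of the heavy atoms that carry these hydrogens? At O1 the computed value is a C5-O1 bond order of 1.07, and at O2 it is an O2-C6 bond order of 1.31.

One length remains to be asked about, that of the bond H7 leaves. It shows N7-H7 of length 1.04 Å in the path's first minimum and then N7-H7 measuring 1.20 Å at the saddle. The guess of 1.20 Å for N7-H7 is exactly the calculated value. The potential stands in for ωB97M-V/def2-TZVPD. To agree with DFT on similar steps, the energy of the saddle point was lowered by three tenths of a kcal/mol.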